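What sits on the reacting atoms, before any calculation is consulted? One partner is `C/[N+:2]([CH2-:6])=[CH:1]/C`. Its nitrogen N2 carries a methyl group and stands between two carbons: C1, which bears a methyl group and one hydrogen, and C6, a methylene end with no substituent. As drawn, C1-N2 is a double bond, N2 has a formal positive charge and C6 a formal negative one. The other partner is `CS[C:7]#[C:3]C`, a triple bond with the methylthio group on C7 and a methyl group on C3. Neither partner has two alike ends, so the two can meet in two ways.

Which bonds does each way make? One is drawn as `C/[N+:2]([CH2-:6])=[CH:1]/C.CS[C:7]#[C:3]C>>CS[C:7]1=[C:3](C)[C@H:1](C)[N:2](C)[CH2:6]1`, the methylthio-bearing carbon at unsubstituted carbon path: C1-C3 forms and C6-C7 forms. The other is drawn as `C/[N+:2]([CH2-:6])=[CH:1]/C.CS[C:7]#[C:3]C>>CS[C:7]1=[C:3](C)[CH2:6][N:2](C)[C@@H:1]1C`, the methylthio-bearing carbon at substituted carbon path: C1-C7 forms and C6-C3 forms. Each closes a ring of five atoms that holds N2, and in each C1-N2 drops to a single bond and C3-C7 drops to a double bond. C7 ends up bonded to C6 in one product and to C1 in the other.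

What would the structures alone lead one to expect? The forecaster reasoned that sulfur would polarise the triple bond and make C7 the site of attack. It reasoned that the methyl group on C1 would shift the larger coefficient of the filled orbital toward C6. The forecaster argued that C6 should therefore pair with C7 and that C1 should pair with C3. It thought that the same pairing would keep the methylthio group away from the methyl group on C1. The forecaster expected that the methylthio-bearing carbon at unsubstituted carbon path would have the lower barrier.

Unless something else is named, barriers are counted from the separated molecules and given in electronic energy, in the gas phase, at ωB97M-V/def2-TZVP//B3LYP-D3(BJ)/def2-SVP. On the two barriers themselves, the blind forecast that the methylthio-bearing carbon at unsubstituted carbon path would have the lower barrier does not hold: the barrier in electronic energy above the separated molecules at ωB97M-V/def2-TZVP//B3LYP-D3(BJ)/def2-SVP in the gas phase on the methylthio-bearing carbon at unsubstituted carbon path, 0.2 kcal/mol, and that on the methylthio-bearing carbon at substituted carbon path, -0.4 kcal/mol, are about the same.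

What do the two transition states look like? At each, the reacting atoms form a ring of five atoms. How long are the forming contacts? The optimised structure has lengths of 2.43 Å for C1-C3 and 2.56 Å for C6-C7 at the transition state of the methylthio-bearing carbon at unsubstituted carbon path. The rival pairing comes to lengths of 2.57 Å for C1-C7 and 2.43 Å for C6-C3 at the transition state of the methylthio-bearing carbon at substituted carbon path.

A sceptic then asks whether the two barriers can be told apart. The barrier in electronic energy above the separated molecules at ωB97M-V/def2-TZVP//B3LYP-D3(BJ)/def2-SVP in the gas phase of the methylthio-bearing carbon at substituted carbon path and that of the methylthio-bearing carbon at unsubstituted carbon path lie 0.6 kcal/mol apart, which counts as about the same. Does that gap allow a winner to be named? The methylthio-bearing carbon at substituted carbon path and the methylthio-bearing carbon at unsubstituted carbon path lie too close to name a winner.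

Distances say where the atoms are; what has to be known next is how far the bonding has gone. Bond orders are Wiberg bond orders in the IAO basis, at B3LYP-D3(BJ)/def2-SVP. On that measure, the mean share of their change in bond order that the two forming bonds have made at the transition state of the methylthio-bearing carbon at unsubstituted carbon path, 19%, and that at the transition state of the methylthio-bearing carbon at substituted carbon path, 19%, are about the same. How evenly are the two bonds made on each path? Here the calculation has the synchronicity at the transition state of the methylthio-bearing carbon at substituted carbon path, 0.86, is smaller than that at the transition state of the methylthio-bearing carbon at unsubstituted carbon path, 0.92. Taking the bonds of one path apart, C1-C3 and C6-C7 are about equally far along at the transition state of the methylthio-bearing carbon at unsubstituted carbon path. Where on the path do the saddle points stand? The transition state is early in both paths.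

Do the products separate the two paths? The reaction energy in electronic energy between the separate, relaxed molecules of the two sides at ωB97M-V/def2-TZVP//B3LYP-D3(BJ)/def2-SVP in the gas phase on the methylthio-bearing carbon at unsubstituted carbon path, -85.4 kcal/mol, and that on the methylthio-bearing carbon at substituted carbon path, -85.4 kcal/mol, are about the same.

One check remains, the same two barriers at the level used for the geometries. The barrier in electronic energy above the separated molecules at B3LYP-D3(BJ)/def2-SVP in the gas phase on the methylthio-bearing carbon at unsubstituted carbon path, -2.8 kcal/mol, and that on the methylthio-bearing carbon at substituted carbon path, -3.3 kcal/mol, are about the same.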